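The question is how high the barrier of the step `CS(=O)(=O)[C:10](C)=[CH2:1].FC(F)(F)[C:2](=[O:8])[O:5][OH:3]>>CS(=O)(=O)[C@@:10]1(C)[CH2:1][O:3]1.FC(F)(F)[C:2]([OH:8])=[O:5]` is, given that one saddle point can be quoted as several different numbers, all correct.

C1-O3 and C10-O3 form, H3-O8 forms, and O3-H3 and O3-O5 break. C1-C10 drops to a single bond, O5-C2 rises to a double bond, and C2-O8 drops to a single bond. O3 leaves `[O:8]=[C:2]([O:5][OH:3])C(F)(F)F` and ends bonded to both C1 and C10, while H3 ends on O8. The product `C[C@]1(S(C)(=O)=O)CO1` holds a three-membered ring, and `O=C(O)C(F)(F)F` is the second product. The step drawn here, read from left to right, is an epoxidation of an alkene by a peracid (the Prilezhaev reaction).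

How high does the saddle point lie? How does that number move from one kind of energy to the next? And from where is it counted?

For the count, energies are given in electronic energy at ωB97M-V/def2-TZVP//B3LYP-D3(BJ)/def2-SVP in the gas phase, unless something else is named, and a barrier is counted from the separated molecules. The step then has a 20.0 kcal/mol barrier in electronic energy above the separated molecules at ωB97M-V/def2-TZVP//B3LYP-D3(BJ)/def2-SVP in the gas phase. Next comes zero-point energy, and the step has a 19.8 kcal/mol barrier in electronic energy with zero-point energy above the separated molecules at ωB97M-V/def2-TZVP//B3LYP-D3(BJ)/def2-SVP in the gas phase. Enthalpy brings a 19.8 kcal/mol barrier in enthalpy above the separated molecules at ωB97M-V/def2-TZVP//B3LYP-D3(BJ)/def2-SVP in the gas phase.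

Free energy is the next kind. Going from electronic energy to free energy (harmonic, 1 atm) at B3LYP-D3(BJ)/def2-SVP in the gas phase raises the barrier, counted from the separated molecules, by 10.7 kcal/mol. The step now has a 30.7 kcal/mol barrier in free energy (harmonic, 1 atm) above the separated molecules at ωB97M-V/def2-TZVP//B3LYP-D3(BJ)/def2-SVP in the gas phase. The treatment of low modes enters here, and the step has a 32.7 kcal/mol barrier in free energy (low modes after Grimme, 1 atm) above the separated molecules at ωB97M-V/def2-TZVP//B3LYP-D3(BJ)/def2-SVP in the gas phase.

The standard state fixes the reference at which every species is counted: a pressure for a gas, a molar concentration for a dissolved species. With the molar reference, the harmonic treatment gives a 28.8 kcal/mol barrier in free energy (harmonic, 1 M) above the separated molecules at ωB97M-V/def2-TZVP//B3LYP-D3(BJ)/def2-SVP in the gas phase. The low-mode treatment gives a 30.8 kcal/mol barrier in free energy (low modes after Grimme, 1 M) above the separated molecules at ωB97M-V/def2-TZVP//B3LYP-D3(BJ)/def2-SVP in the gas phase.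

From where is the count taken? The separated molecules are one zero, and the complex of the two partners at the reactant end of the path is the other. From that complex the step has a 24.2 kcal/mol barrier in electronic energy above the complex of the two partners at ωB97M-V/def2-TZVP//B3LYP-D3(BJ)/def2-SVP in the gas phase. In free energy, the same complex gives a 24.2 kcal/mol barrier in free energy (harmonic, 1 M) above the complex of the two partners at ωB97M-V/def2-TZVP//B3LYP-D3(BJ)/def2-SVP in the gas phase.

How far apart do the two zeros lie? Counted from the complex of the two partners the barrier in electronic energy at B3LYP-D3(BJ)/def2-SVP in the gas phase is 7.4 kcal/mol higher than counted from the separated molecules. One caution: in a basis of this size each partner borrows the other's basis functions once the two are close, which lowers the complex and the transition state by a few kcal/mol against the separated molecules (basis-set superposition).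

Where does the step lead? The step ends with a -59.7 kcal/mol reaction energy in electronic energy between the minima at the two ends of the path at ωB97M-V/def2-TZVP//B3LYP-D3(BJ)/def2-SVP in the gas phase. The path closes on a -60.3 kcal/mol reaction energy in electronic energy between the minima at the two ends of the path at B3LYP-D3(BJ)/def2-SVP in the gas phase.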